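`C[C@@:6]1(Br)[CH2:5][O:7][C:3]1=O`

The reactant is a four-membered ring holding one oxygen atom and three carbon atoms. C6 bears a methyl group and a bromine atom, and its neighbours in the ring are the methylene carbon C5 and the carbonyl carbon C3. The ring oxygen O7 links C5 to C3, so C3 is the carbon of an ester group held within the ring. The step as drawn is `C[C@@:6]1(Br)[CH2:5][O:7][C:3]1=O>>C[C:6](Br)=[C:3]=O.[CH2:5]=[O:7]`. The step drawn here, read from left to right, is a [2+2] cycloreversion of a beta-lactone to a ketene and a carbonyl compound. Comparing the two sides, C6-C5 and O7-C3 break, so the ring comes apart into two molecules. C6-C3 rises to a double bond in the ketene, and C5-O7 rises to a double bond in the other product. The methyl group and the bromine atom stay on C6, and the carbonyl oxygen stays on C3.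

Three questions stand open. How high is the saddle point between these two ends? How far does that figure move as the kind of energy changes? And what energy separates the reactant from the two products?

The setting, unless another is named: electronic energy, ωB97M-V/def2-TZVP//B3LYP-D3(BJ)/def2-SVP, the gas phase, with a barrier measured from the reactant at its lowest located minimum. The kinds of energy now come in turn, starting from the bare electronic energy. The calculation finds a 62.8 kcal/mol barrier at ωB97M-V/def2-TZVP//B3LYP-D3(BJ)/def2-SVP in the gas phase, in electronic energy, above the reactant at its lowest located minimum. Zero-point energy is the vibrational energy that a molecule keeps even in its lowest vibrational state. Adding this term gives a 59.5 kcal/mol barrier at ωB97M-V/def2-TZVP//B3LYP-D3(BJ)/def2-SVP in the gas phase, in electronic energy with zero-point energy, above the reactant at its lowest located minimum. Enthalpy comes next, with a 60.0 kcal/mol barrier at ωB97M-V/def2-TZVP//B3LYP-D3(BJ)/def2-SVP in the gas phase, in enthalpy, above the reactant at its lowest located minimum. Passing to free energy gives a 59.0 kcal/mol barrier at ωB97M-V/def2-TZVP//B3LYP-D3(BJ)/def2-SVP in the gas phase, in free energy (harmonic, 1 atm), above the reactant at its lowest located minimum. Treating the low modes separately leads to a 59.1 kcal/mol barrier at ωB97M-V/def2-TZVP//B3LYP-D3(BJ)/def2-SVP in the gas phase, in free energy (low modes after Grimme, 1 atm), above the reactant at its lowest located minimum. The standard state is the last thing to change, and this change gives a 59.0 kcal/mol barrier at ωB97M-V/def2-TZVP//B3LYP-D3(BJ)/def2-SVP in the gas phase, in free energy (harmonic, 1 M), above the reactant at its lowest located minimum and a 59.1 kcal/mol barrier at ωB97M-V/def2-TZVP//B3LYP-D3(BJ)/def2-SVP in the gas phase, in free energy (low modes after Grimme, 1 M), above the reactant at its lowest located minimum.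

The level of the geometries offers a second view, in which each kind appears as a shift from the electronic energy. For the zero-point term, the barrier, counted from the reactant at its lowest located minimum, falls by 3.3 kcal/mol when electronic energy with zero-point energy takes the place of electronic energy at B3LYP-D3(BJ)/def2-SVP in the gas phase. For enthalpy, the barrier, counted from the reactant at its lowest located minimum, falls by 2.8 kcal/mol when enthalpy takes the place of electronic energy at B3LYP-D3(BJ)/def2-SVP in the gas phase. For free energy, the barrier, counted from the reactant at its lowest located minimum, falls by 3.8 kcal/mol when free energy (harmonic, 1 atm) takes the place of electronic energy at B3LYP-D3(BJ)/def2-SVP in the gas phase. With the low modes after Grimme, the barrier, counted from the reactant at its lowest located minimum, falls by 3.7 kcal/mol when free energy (low modes after Grimme, 1 atm) takes the place of electronic energy at B3LYP-D3(BJ)/def2-SVP in the gas phase.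

Where does the step lead? The step has a 37.7 kcal/mol reaction energy at ωB97M-V/def2-TZVP//B3LYP-D3(BJ)/def2-SVP in the gas phase, in electronic energy, between the minima at the two ends of the path. It has a 34.0 kcal/mol reaction energy at B3LYP-D3(BJ)/def2-SVP in the gas phase, in electronic energy, between the minima at the two ends of the path.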